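Start with what sits on the reacting atoms. The ketene `CC[CH:4]=[C:5]=O` carries an ethyl group and one hydrogen on its end carbon C4, and C4 is double-bonded to C5, the carbon that also holds the ketene oxygen. The aldehyde `COC(=O)OC[CH:6]=[O:3]` has one hydrogen on its carbonyl carbon C6, which is double-bonded to O3. Next to C6 stands a methylene group that leads through an oxygen to a methyl carbonate, and this whole chain is the arm of the aldehyde. Two bonds form: C4-C6 forms between the ketene end carbon and the aldehyde carbon, and C5-O3 forms between the other ketene carbon and the aldehyde oxygen. In the same step C4-C5 drops to a single bond, and C6-O3 drops to a single bond. The product is a lactone with a four-membered ring. Both paths make these same bonds, and they go by two names, ending at the trans lactone `CC[C@@H:4]1[C:5](=O)[O:3][C@H:6]1COC(=O)OC` or the cis lactone `CC[C@@H:4]1[C:5](=O)[O:3][C@@H:6]1COC(=O)OC`. Trans means that the ethyl group on C4 and the arm on C6 lie on opposite sides of the ring; cis means that they lie on one side.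

The forecaster pictured the aldehyde coming in roughly perpendicular to the ketene, with O3 reaching toward C5 and C6 settling over C4. The forecaster reasoned that the ethyl group and the arm would stay clear of each other in that approach. It reasoned that the alignment of the two carbonyl groups would count for more. The forecaster argued that the cis-leading approach would let the oxygen-rich arm interact well with the ketene carbonyl carbon and would keep the forming bonds better aligned. It judged that the flexible arm and the small ethyl group should pose little trouble in that approach. The forecaster expected that the cis lactone path would have the lower barrier.

Unless something else is named, an energy here is an electronic energy at ωB97M-V/def2-TZVP on geometries from B3LYP-D3(BJ)/def2-SVP in the gas phase, and a barrier is counted from the separated molecules. The blind forecast that the cis lactone path would have the lower barrier does not hold: the barrier in electronic energy above the separated molecules at ωB97M-V/def2-TZVP//B3LYP-D3(BJ)/def2-SVP in the gas phase on the trans lactone path, 21.5 kcal/mol, and that on the cis lactone path, 21.9 kcal/mol, are about the same. As a gap between the two, the barrier in electronic energy above the separated molecules at ωB97M-V/def2-TZVP//B3LYP-D3(BJ)/def2-SVP in the gas phase of the cis lactone path and that of the trans lactone path lie 0.4 kcal/mol apart, which counts as about the same. The trans lactone path and the cis lactone path lie too close to name a winner.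

What do the two transition states look like inside? Charges are IAO charges and bond orders are Wiberg bond orders in the IAO basis, at B3LYP-D3(BJ)/def2-SVP. The transition state is early in both paths. One statement covers what the two structures share: the two paths are about the same in the share of its change in bond order that C4-C6 has made, the charge on C5 and the charge on C6, all at the transition state. The bond to look at next is C5-O3, between the ketene carbon and the aldehyde oxygen. The share of its change in bond order that C5-O3 has made at the transition state of the trans lactone path, 39%, is larger than that at the transition state of the cis lactone path, 33%. For the cis lactone path, the two forming bonds can be read one against the other: C4-C6 and C5-O3 are about equally far along at the transition state of the cis lactone path.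

The oxygen of that bond can also be followed through its charge. The charge on O3 at the transition state of the trans lactone path, -0.41 e, is more positive than that at the transition state of the cis lactone path, -0.46 e. At the ketene end carbon, the calculation has C4 with a charge of -0.29 e at the transition state of the trans lactone path, beside C4 with a charge of -0.27 e at the transition state of the cis lactone path.

Past the saddle point, both paths end in the lactones drawn above. The reaction energy in electronic energy between the separate, relaxed molecules of the two sides at ωB97M-V/def2-TZVP//B3LYP-D3(BJ)/def2-SVP in the gas phase on the trans lactone path, -37.2 kcal/mol, is lower than that on the cis lactone path, -34.9 kcal/mol.

Each path also carries a second barrier figure, for a reader who wants to see how the gap depends on the method. For comparison, the calculation has a barrier on the trans lactone path of 17.1 kcal/mol in electronic energy above the separated molecules at B3LYP-D3(BJ)/def2-SVP in the gas phase. Beside it stands a barrier on the cis lactone path of 18.1 kcal/mol in electronic energy above the separated molecules at B3LYP-D3(BJ)/def2-SVP in the gas phase.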